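Start with the bonds, class: in `C/[N:2]=[C:9](\C1CC1)[CH-:1][N+:4]#[C:7]c1ccc(Cl)cc1>>C[n:2]1[c:9](C2CC2)[cH:1][n:4][c:7]1-c1ccc(Cl)cc1`, C7-N2 has to be made, and nothing has to be broken outright. What else is there to watch? C9-N2 is drawn double on the left and stands in a ring on the right. C7-N4 is drawn triple on the left and stands in that same ring. C1-C9 is drawn single on the left and belongs to the ring as well.

Now follow the atoms on the left. N2 carries the methyl group and is double-bonded to C9. C9 carries the cyclopropyl group and is joined to C1. C1 bears the formal negative charge and is joined to N4. N4 bears the formal positive charge and is triple-bonded to C7, which carries the chlorophenyl group. So a chain runs from N2 to C7, and closing C7-N2 gives the ring N2, C9, C1, N4, C7, with both formal charges gone.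

As drawn, from left to right, this step is a ring closure of a C-imidoyl nitrile ylide to an imidazole.

What is open for you? How high is the barrier? From which point is it counted? How far does the number move when you change the level, or put a continuum around the molecule? Where does the step end up?

Before any energy, settle the terms: the level is ωB97M-V/def2-TZVP//B3LYP-D3(BJ)/def2-SVP in the gas phase, the energies are given in electronic energy and a barrier is counted from the reactant at its lowest located minimum, unless something else is named. What does the climb cost? The ring closure has a barrier of 2.9 kcal/mol at ωB97M-V/def2-TZVP//B3LYP-D3(BJ)/def2-SVP in the gas phase, in electronic energy, above the reactant at its lowest located minimum.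

From where do you count? One molecule closes on itself here, with a single reactant. Take the other starting point on this path and you have a barrier of 2.9 kcal/mol at ωB97M-V/def2-TZVP//B3LYP-D3(BJ)/def2-SVP in the gas phase, in electronic energy, above the minimum at the reactant end of the path.

Next, hold the geometries and swap the method. Side by side, the barrier in electronic energy above the reactant at its lowest located minimum in the gas phase, always with the saddle point and the minima on both sides as optimised at B3LYP-D3(BJ)/def2-SVP, comes to 1.9 kcal/mol at B3LYP-D3(BJ)/def2-SVP, 2.0 kcal/mol at B3LYP-D3(BJ)/def2-TZVP, 1.5 kcal/mol at M06-2X/def2-TZVP, 2.9 kcal/mol at ωB97X-D/def2-SVP and 2.9 kcal/mol at ωB97M-V/def2-TZVP. What does each change do against the geometry's own level? Take them in turn. In electronic energy in the gas phase, the change from B3LYP-D3(BJ)/def2-SVP to B3LYP-D3(BJ)/def2-TZVP//B3LYP-D3(BJ)/def2-SVP moves the barrier, counted from the reactant at its lowest located minimum, by 0.1 kcal/mol: the two values count as about the same. A second change: in electronic energy in the gas phase, the change from B3LYP-D3(BJ)/def2-SVP to M06-2X/def2-TZVP//B3LYP-D3(BJ)/def2-SVP moves the barrier, counted from the reactant at its lowest located minimum, by 0.4 kcal/mol: the two values count as about the same. A third: in electronic energy in the gas phase, the change from B3LYP-D3(BJ)/def2-SVP to ωB97X-D/def2-SVP//B3LYP-D3(BJ)/def2-SVP moves the barrier, counted from the reactant at its lowest located minimum, by 1.0 kcal/mol: the two values count as about the same.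

And the continuum? Put the molecule into the one medium, and the barrier, counted from the reactant at its lowest located minimum, moves by 0.4 kcal/mol on the way from the gas phase into a conductor-like polarizable continuum model of acetonitrile, at B3LYP-D3(BJ)/def2-SVP, in electronic energy: the two values count as about the same. Change the model, and the barrier, counted from the reactant at its lowest located minimum, moves by 0.4 kcal/mol on the way from the gas phase into the SMD (solvation model based on density) continuum model of acetonitrile, at B3LYP-D3(BJ)/def2-SVP, in electronic energy: the two values count as about the same. Change the medium, and the barrier, counted from the reactant at its lowest located minimum, moves by 0.4 kcal/mol on the way from the gas phase into the SMD (solvation model based on density) continuum model of toluene, at B3LYP-D3(BJ)/def2-SVP, in electronic energy: the two values count as about the same. Change the model back, and the barrier, counted from the reactant at its lowest located minimum, moves by 0.2 kcal/mol on the way from the gas phase into a conductor-like polarizable continuum model of toluene, at B3LYP-D3(BJ)/def2-SVP, in electronic energy: the two values count as about the same.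

Where does the step lead? The ring closure shows a reaction energy of -61.9 kcal/mol at B3LYP-D3(BJ)/def2-SVP in the gas phase, in electronic energy, between the minima at the two ends of the path. The step ends with a reaction energy of -68.6 kcal/mol at ωB97M-V/def2-TZVP//B3LYP-D3(BJ)/def2-SVP in the gas phase, in electronic energy, between the minima at the two ends of the path.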